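`N[C:5](=O)[O:3]O.C[C:7](C)=[CH2:8]`

The bonds to be made are C8-C5 and C7-O3, the bond to be broken is C5-O3, and the reaction that holds them is `N[C:5](=O)[O:3]O.C[C:7](C)=[CH2:8]>>C[C:7](C)([O:3]O)[CH2:8][C:5](N)=O`. This step is classed by the bonds that change in it: a carbon-carbon bond forms, a carbon-oxygen bond forms, a carbon-oxygen bond breaks and a carbon-carbon double bond becomes a single bond; the other members are steps that start from two molecules, taken from a public data set and computed anew, that share this pattern. In the steps of one class the same bonds change and the same ones share an atom; the members have at most 10 non-hydrogen atoms. One reactant, `N[C:5](=O)[O:3]O`, is the peroxy acid of carbamic acid: its carbonyl carbon C5 bears an amino group, a doubly bonded oxygen and O3, and O3 carries a hydroxyl group through a peroxide link. The other reactant, `[CH2:8]=[C:7](C)C`, is isobutene: C7 bears two methyl groups and is doubly bonded to C8, a terminal methylene carbon with two hydrogens. The peroxy acid offers C5 and O3, the two atoms of the bond that is lost, and the alkene offers C7 and C8, the two atoms of its double bond. Each atom of the double bond receives one of the two fragments: C8 receives the carbamoyl carbon C5, and C7 receives the hydroperoxy oxygen O3. C8-C5 and C7-O3 form, C5-O3 breaks, and C7-C8 drops to a single bond. At the saddle point the reacting atoms C5, O3, C7 and C8 form a ring of four atoms. In the product, `C[C:7](C)([CH2:8][C:5](N)=O)[O:3]O`, C7 bears the hydroperoxy group through O3, and C8 is a methylene carbon bonded to the amide carbon C5. Counted from the separated molecules: electronic energies, gas phase, geometries from B3LYP-D3(BJ)/def2-SVP throughout. Between B3LYP/def2-SVP and B3LYP-D3(BJ)/def2-SVP this step's barrier moves by -6.5 kcal/mol: from 49.8 kcal/mol to 43.3 kcal/mol. That move has a median of -6.4 kcal/mol in its class (179 steps computed alike) and runs from -8.1 kcal/mol to -5.2 kcal/mol in eight of ten: this step lies inside that span. For a next step of this class computed alike: add the class's median to the barrier at B3LYP/def2-SVP and allow for 1.7 kcal/mol: in eight of ten or more of these steps the sum lay that near the barrier at B3LYP-D3(BJ)/def2-SVP. 6.5 kcal/mol is this step's miss with nothing added, 0.1 kcal/mol its miss with the median added (49.8 kcal/mol gives 43.4 kcal/mol, against 43.3 kcal/mol at B3LYP-D3(BJ)/def2-SVP); the second is within the allowance. This step is one of the 179 steps counted.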